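The bonds to be made and broken carry their atom labels in `O=[C:6]=[CH:5]Br.COC(C[CH:4]=[O:8])OC>>COC(C[C@@H:4]1[C@H:5](Br)[C:6](=O)[O:8]1)OC`. As drawn, from left to right, this step is a [2+2] cycloaddition of a ketene with a carbonyl compound to a beta-lactone. The ketene `O=[C:6]=[CH:5]Br` is bromoketene. Its carbon C6 stands in the middle of two adjacent double bonds, one to an unlabelled oxygen and one to C5. C5 bears a bromine atom and a hydrogen atom. The carbonyl compound `COC(C[CH:4]=[O:8])OC` is an aldehyde: C4 is double-bonded to O8 and bears a hydrogen atom and a methylene group. That methylene group leads on to a carbon with two methoxy groups and one hydrogen atom, a dimethyl acetal, and no bond of this acetal end changes in the drawing. Two bonds form between the two molecules. C5-C4 joins the bromine-bearing carbon of the ketene to the aldehyde carbon. C6-O8 joins the central carbon of the ketene to the aldehyde oxygen. C5-C6 drops to a single bond. C4-O8 drops to a single bond. C6 keeps its double bond to the unlabelled oxygen. The product `COC(C[C@H:4]1[O:8][C:6](=O)[C@H:5]1Br)OC` holds one new ring of four members, a lactone. Within that ring, C6 now bears the carbonyl oxygen, C5 bears bromine and hydrogen, C4 bears hydrogen and the acetal side chain, and O8 links C4 to C6. C4 and C5 are new stereocentres, each with four different substituents and each drawn with a defined configuration. Counted from the separated molecules: electronic energies, gas phase, geometries from B3LYP-D3(BJ)/def2-SVP throughout. This step's barrier reads 15.2 kcal/mol at B3LYP-D3(BJ)/def2-SVP and 17.7 kcal/mol at B3LYP-D3(BJ)/def2-TZVP, a move by +2.5 kcal/mol. For that change the class's median is +3.0 kcal/mol over 357 steps computed alike; eight of ten lie between +2.2 kcal/mol and +4.1 kcal/mol; this step lies inside that span. The barrier at B3LYP-D3(BJ)/def2-SVP with the class's median added came within 1.1 kcal/mol of the barrier at B3LYP-D3(BJ)/def2-TZVP in eight of ten or more of these steps: allow for as much on a next step of the class. For this step too the sum came within the allowance: 18.2 kcal/mol, 0.5 kcal/mol from its barrier at B3LYP-D3(BJ)/def2-TZVP.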